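The bonds to be made and broken are named by the atom labels of the reaction as drawn, `C[C:4](N)=[O:3].C[C:5](C)(C)[CH:8]=O>>C[C@:4](N)([O:3][CH:8]=O)[C:5](C)(C)C`. In this step a carbon-carbon bond forms, a carbon-oxygen bond forms, a carbon-carbon bond breaks and a carbon-oxygen double bond becomes a single bond; the steps of its class, steps that start from two molecules, taken from a public data set and computed anew, all share this pattern of bonds between the same elements. The sorting looks at the changing bonds and at which of them share an atom, at nothing beyond in the molecules; the members hold up to 10 non-hydrogen atoms. The two molecules are acetamide and pivalaldehyde. In acetamide, C4 is the carbonyl carbon: it carries a methyl group and an amino group and is double-bonded to O3. In pivalaldehyde, C8 is the carbon of the aldehyde group, with one hydrogen and a doubly bonded oxygen that has no label, and its remaining bond goes to C5, a quaternary carbon with three methyl groups. The new bond C5-C4 joins this quaternary carbon to the amide carbon. The new bond C8-O3 joins the aldehyde carbon to the amide oxygen. C5-C8, the bond between the aldehyde group and the quaternary carbon, breaks. C4-O3 drops to a single bond. Each reacting atom stands in two of the four changing bonds: C5 in C5-C4 and C5-C8, C8 in C5-C8 and C8-O3, O3 in C8-O3 and C4-O3, C4 in C4-O3 and C5-C4. At the saddle point these reacting atoms form a ring of four atoms. New in the product are a tert-butyl group on C4 and a formyl group on O3. C4 now bears four different groups, methyl, amino, tert-butyl and formyloxy, and is drawn as a stereocentre of one configuration. The product is a formate ester. Both barriers are electronic energies in the gas phase, counted from the separated molecules, on geometries from B3LYP-D3(BJ)/def2-SVP. 67.1 kcal/mol at B3LYP-D3(BJ)/def2-SVP, 74.6 kcal/mol at ωB97M-V/def2-TZVP: this step's barrier moves by +7.5 kcal/mol between the two. Its class, 73 steps computed alike, has a median of +3.8 kcal/mol for that change, with eight of ten from +2.1 kcal/mol to +5.8 kcal/mol: this step lies over the upper end of that span. An estimate for a next step of the class computed alike: its barrier at B3LYP-D3(BJ)/def2-SVP and the class's median on top, 2.0 kcal/mol either way, for the barrier at ωB97M-V/def2-TZVP; eight of ten or more of the counted steps bear that out. Taken as it is, this step's barrier at B3LYP-D3(BJ)/def2-SVP misses the one at ωB97M-V/def2-TZVP by 7.5 kcal/mol; the class's median added gives a sum of 70.9 kcal/mol, 3.7 kcal/mol away: outside the allowance. This step is itself among the 73 steps counted.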